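In `C[C:2]1=[CH:7][C@H:9](c2ccccc2)[S:5](=O)(=O)[CH2:1]1>>C[C:2](/[CH:7]=[CH:9]\c1ccccc1)=[CH2:1].O=[S:5]=O`, a phenyl group sits on C9, a methyl group sits on C2, and S5 carries two oxygens. The step drawn here, read from left to right, is a cheletropic loss of sulfur dioxide from a 3-sulfolene to a diene. The reactant `C[C:2]1=[CH:7][C@H:9](c2ccccc2)[S:5](=O)(=O)[CH2:1]1` is a five-membered ring of S5, C1, C2, C7 and C9, with a double bond between C2 and C7. C1 is a methylene carbon with two hydrogens, C7 and C9 carry one hydrogen each, and C9 is a stereocentre as drawn. Two bonds break, C9-S5 and C1-S5, and S5 leaves as sulfur dioxide, `O=S=O`. C9-C7 rises to a double bond, C2-C1 rises to a double bond, and C7-C2 drops to a single bond. The diene `[CH2:1]=[C:2](C)/[CH:7]=[CH:9]\c1ccccc1` is an open chain of four carbons, C1, C2, C7 and C9, with a methylene end at C1. Across its C9-C7 double bond, C2 and the phenyl group stand cis as drawn, and C9 is no longer a stereocentre. Barriers are heights above the reactant at its lowest located minimum; no structure was relaxed in a solvent model: each such model acts on the gas-phase geometries as they are; barriers are told in electronic energy, at B3LYP-D3(BJ)/def2-SVP. This step's barrier is 20.0 kcal/mol in the gas phase and 20.7 kcal/mol in a conductor-like polarizable continuum model of toluene; that makes a shift of +0.7 kcal/mol. Across the 494 steps counted in this class, the barrier shifts by a median of +0.7 kcal/mol, in eight of ten steps by +0.1 kcal/mol to +1.2 kcal/mol; this step belongs to those counted and lies within that span. Turning to a further step of this class, add 0.7 kcal/mol to the value in the gas phase, and the result estimates that step's barrier in the conductor-like model of toluene; that estimate has a margin of 0.6 kcal/mol, the span's greatest distance from the median; such a margin leaves the continuum model's own error aside; at 0.6 kcal/mol the margin is over half of the median's 0.7 kcal/mol: the rule says which way the barrier shifts rather than how far. Put to this step, the rule gives 20.0 kcal/mol plus 0.7 kcal/mol, or 20.7 kcal/mol: to the tenth the barrier computed in the conductor-like model of toluene; the barrier in the gas phase, left as it is, lies 0.7 kcal/mol from the value computed in the conductor-like model of toluene. B3LYP-D3(BJ)/def2-SVP puts this step's gas-phase barrier too low: on the same geometries ωB97M-V/def2-TZVP gives 35.5 kcal/mol.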